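`C[BH-:5](C)/[O+:1]=[CH:4]/Cc1cccc(F)c1`

Let me start you on two bonds: H5-C4 has to form and B5-H5 has to break, in the step `C[BH-:5](C)/[O+:1]=[CH:4]/Cc1cccc(F)c1>>C[B:5](C)[O:1][CH2:4]Cc1cccc(F)c1`. As drawn, from left to right, this step is a hydride shift from boron to carbon in the Lewis adduct of a borane and a carbonyl compound.

Take the drawing in your hand, and the numbers will come in their turn. Read the left side with me. B5 carries two methyl groups and the hydrogen H5, and it bears a formal negative charge. O1 is bonded to B5, bears a formal positive charge and is drawn double to C4. C4 carries one hydrogen of its own and a methylene group, and that methylene group leads to a six-membered benzene ring with a fluorine atom in the meta position.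

Now the right side. The former H5 is bonded to C4, which carries two hydrogens there along with the same methylene group. B5 carries its two methyl groups and O1, and neither B5 nor O1 bears a formal charge. C4-O1 is drawn single on this side, while B5-O1 is drawn single on both sides. The atom O1 stays bonded to both B5 and C4 throughout the drawing. The atoms B5, O1 and C4 form a chain, so H5 moves from one end of that chain to the other. The methyl groups and the ring take no part in the bonds drawn as changing.

Two conventions go with the numbers. For the bonds, the bond orders are of Wiberg's kind, in the IAO basis and the charges are IAO charges. For the energies, what follows is electronic energy at B3LYP-D3(BJ)/def2-SVP in the gas phase wherever nothing else is named, with each barrier counted from the minimum at the reactant end of the path.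

Keep your eye on H5 and its two partners, B5 and C4, as you walk the path from the reactant end. In the calculation, at 2% of the stretch of the path in which the bonds change the electronic energy at B3LYP-D3(BJ)/def2-SVP in the gas phase is 10.0 kcal/mol above the minimum at the reactant end of the path, with H5-C4 at 2.11 Å (bond order 0.04), B5-H5 at 1.23 Å (0.88).

Where does the transition state lie? The transition state lies at 18% of the stretch of the path in which the bonds change.

How high is it? The calculation finds a barrier of 10.7 kcal/mol in electronic energy above the minimum at the reactant end of the path at B3LYP-D3(BJ)/def2-SVP in the gas phase, and beside it stands a barrier of 9.7 kcal/mol in electronic energy above the minimum at the reactant end of the path at ωB97M-V/def2-TZVP//B3LYP-D3(BJ)/def2-SVP in the gas phase.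

How far have the forming and breaking bonds moved at that transition state? The two forming and breaking bonds have made 13% of their change in bond order at the transition state, on average: by that measure (under 40% early, over 60% late) it is early; where it lies on the way, in per cent of the stretch, is another measure.

The path runs in one stage.

Where does H5 stand on the other side of the transition state? At 96% of the stretch of the path in which the bonds change the electronic energy at B3LYP-D3(BJ)/def2-SVP in the gas phase is 24.4 kcal/mol below the minimum at the reactant end of the path, with H5-C4 at 1.12 Å (bond order 0.87), B5-H5 at 1.94 Å (0.05).

At 96% of that stretch the path is not yet at its end: the energy there lies 24.7 kcal/mol above the minimum at the product end of the path. The step has a -49.1 kcal/mol reaction energy in electronic energy between the minima at the two ends of the path at B3LYP-D3(BJ)/def2-SVP in the gas phase.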